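The ring of atoms in which the bonds change has six members, which the labels of this reaction mark: `C[B:2](C)[O:7][CH:1]=[CH2:4].CC(C)[CH:8]=[O:9]>>CC(C)[C@@H:8]([CH2:4][CH:1]=[O:7])[O:9][B:2](C)C`. The step drawn here, read from left to right, is an aldol addition of a boron enolate to an aldehyde over a ring of six in which boron passes from the enolate's oxygen to the aldehyde's. Round that ring the atoms run C4, C1, O7, B2, O9, C8 and back to C4, and at the transition state they lie in a chair. On the left stand two molecules. The boron enolate `[CH2:4]=[CH:1][O:7][B:2](C)C` has O7 between B2 and the vinyl carbon C1, and C1 is double-bonded to the terminal carbon C4. Two methyl groups sit on B2. The aldehyde `CC(C)[CH:8]=[O:9]` has C8 double-bonded to O9, and C8 carries one hydrogen and an isopropyl group. On the right stands one molecule, the product `C[B:2](C)[O:9][C@H:8]([CH2:4][CH:1]=[O:7])C(C)C`. Two bonds are new in it: C4-C8 forms, joining the enolate's terminal carbon to the aldehyde's carbonyl carbon, and B2-O9 forms, placing boron on the aldehyde's oxygen. One bond is gone: O7-B2 breaks. C1-O7 rises to a double bond, and C1 with O7 is the aldehyde group of the product. C4-C1 drops to a single bond, and C4 is a methylene group between C1 and C8. O9-C8 drops to a single bond. C8 bears four different groups in the product and is a stereocentre, drawn with one configuration. Both reaction energies are differences between the separate, relaxed molecules of the two sides, product side less reactant side; a single level serves throughout, B3LYP-D3(BJ)/def2-SVP in the gas phase, for geometries and harmonic frequencies too; the class is one in which two molecules become one; 298.15 K, every species an ideal gas at 1 atm; the entropy term means minus the temperature times the entropy of the product side less that of the reactant side, so lost entropy shows as a plus. This step's reaction energy: -27.6 kcal/mol in electronic energy, -10.9 kcal/mol in free energy; the correction is +16.7 kcal/mol. The entropy term alone comes to +13.9 kcal/mol: the product is one molecule where two moved and turned freely, and that motion is now vibration; zero-point energy and thermal enthalpy make up the other +2.8 kcal/mol of the correction. Over all 30,148 computed steps in which two molecules become one, whatever their class, none larger than 28 non-hydrogen atoms, the median correction is +18.1 kcal/mol, four in five from +16.0 kcal/mol to +19.8 kcal/mol; where no class is known, the rule by the count of molecules serves: add 18.1 kcal/mol to the electronic reaction energy and keep a margin of 2.1 kcal/mol. The margin is too narrow for some kinds of joining, though, whose correction is only about 15 kcal/mol. The 70 steps counted for this class have their median correction at +16.3 kcal/mol, and four in five of the corrections lie between +15.0 kcal/mol and +16.9 kcal/mol; the step told here stands inside that range. The reaction energy in free energy of a further step of this class is estimated as its electronic reaction energy plus 16.3 kcal/mol, the margin being 1.3 kcal/mol (how far that range reaches from its median: at least four in five of the counted steps stay within that margin); the margins told here describe the correction's spread, not the reaction energy's accuracy. On this step the rule by the count of molecules gives -9.5 kcal/mol against -10.9 kcal/mol computed: 1.4 kcal/mol apart, inside the count's margin of 2.1 kcal/mol. With the class's median instead, -27.6 kcal/mol plus 16.3 kcal/mol makes -11.3 kcal/mol, 0.4 kcal/mol away from the computed -10.9 kcal/mol, inside the class's margin of 1.3 kcal/mol; here the class's rule comes nearer.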